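Which bonds change in `O=[N+]([O-])c1ccc(-c2cccc(-[c:4]3[o:3][c:1](=O)[s:9][n:5]3)c2)cc1>>O=[C:1]=[O:3].O=[N+]([O-])c1ccc(-c2cccc([C:4]#[N+:5][S-:9])c2)cc1`, and how high is the barrier of this step?

Two bonds have to be broken, C4-O3 and S9-C1, and two others change their order, C4-N5 and C1-O3. As drawn, from left to right, this step is a loss of carbon dioxide from a 1,3,4-oxathiazol-2-one to a nitrile sulfide.

Let us walk through the reactant patiently. Its five-membered ring runs from C1 to O3, on to C4, N5 and S9, and back to C1. The ring holds three different heteroatoms: O3, N5 and S9. C1 is the carbonyl carbon: it bears an exocyclic oxygen, and its ring neighbours are O3 and S9. C4 is the other ring carbon, and its ring neighbours are O3 and N5. N5 stands between C4 and S9, and S9 stands between N5 and C1. The ring atoms carry no formal charge.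

The substituent on C4 is a phenyl ring. At the position meta to C4, that ring carries a second phenyl ring, which bears a nitro group para to the link between the two rings. Both of these rings and the nitro group are drawn alike on the two sides of the arrow.

Breaking C4-O3 and S9-C1 opens the ring in two places and gives two molecules. One is carbon dioxide, in which C1-O3 rises to a double bond. The other keeps the aryl substituent on C4: C4-N5 is now a triple bond, N5 bears a formal positive charge, and S9, bonded to N5 alone, bears a formal negative charge.

Both barriers are electronic energies in the gas phase, counted from the reactant at its lowest located minimum, on geometries from B3LYP-D3(BJ)/def2-SVP. The barrier of this step: 34.2 kcal/mol at B3LYP-D3(BJ)/def2-SVP; 33.7 kcal/mol at B3LYP-D3(BJ)/def2-TZVP; the move, -0.5 kcal/mol. The class's own record, 97 steps computed alike: a median move of -0.6 kcal/mol, eight of ten from -0.8 kcal/mol to -0.3 kcal/mol: this step lies inside that span. For a next step of this class computed alike: add the class's median to the barrier at B3LYP-D3(BJ)/def2-SVP and allow for 0.3 kcal/mol: so near the sum came to the barrier at B3LYP-D3(BJ)/def2-TZVP in eight of ten or more of these steps. On this step itself 34.2 kcal/mol with the median added gives 33.6 kcal/mol, 0.1 kcal/mol from the 33.7 kcal/mol at B3LYP-D3(BJ)/def2-TZVP: within that allowance. On the same geometries the more reliable ωB97M-V/def2-TZVP gives this step a barrier of 42.0 kcal/mol.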